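Groups on the reacting atoms, read off the drawing `CN(C)C(=O)[C@:9]1(C)[CH2:1][O:7][C:6]1=O>>CN(C)C(=O)[C:9](C)=[CH2:1].O=[C:6]=[O:7]`: C9 carries a methyl group and a dimethylamide group, C1 is a methylene carbon, C6 is a carbonyl carbon. The left side is one molecule, `CN(C)C(=O)[C@]1(C)COC1=O`, with a four-membered ring. The right side is two molecules, `C=C(C)C(=O)N(C)C` and `O=C=O`. As drawn, from left to right, this step is a loss of carbon dioxide from a beta-lactone ([2+2] cycloreversion to an alkene).

Two bonds of the ring break: C9-C6 and C1-O7. The ring comes apart into two fragments, the pair C9 and C1 and the pair C6 and O7. C9-C1, a single bond on the left, rises to a double bond, and C1 becomes the methylene end of the alkene `CN(C)C(=O)[C:9](C)=[CH2:1]`. O7-C6, also a single bond on the left, rises to a double bond, which gives `O=[C:6]=[O:7]`: C6 now holds two double bonds to oxygen, the one to O7 and the carbonyl one it had on the left. O7 starts between two carbons and ends bonded to C6 alone. Each of the two double bonds lies between atoms already bonded on the left. C9 is drawn with a stereo mark in `CN(C)C(=O)[C@:9]1(C)[CH2:1][O:7][C:6]1=O`; in `[CH2:1]=[C:9](C)C(=O)N(C)C` it is an alkene carbon with no such mark. On the right, the carbonyl of the dimethylamide group is joined directly to the new double bond through C9.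

A single level serves throughout, B3LYP-D3(BJ)/def2-SVP in the gas phase, for geometries and harmonic frequencies too; for both reaction energies the reactant side's energy is taken off the product side's: a difference between the separate, relaxed molecules of the two sides; the class is one in which one molecule becomes two. The electronic reaction energy of this step, -9.7 kcal/mol, becomes -13.2 kcal/mol with zero-point energy: the correction amounts to -3.5 kcal/mol. Splitting one molecule into two turns some vibrations into free motion; each vibration holds zero-point energy even at absolute zero, and the product side carries less of that energy. For the 8,144 computed steps of whatever class in which one molecule becomes two, the largest with 24 non-hydrogen atoms, the corrections have their median at -3.8 kcal/mol; -5.0 kcal/mol to -2.4 kcal/mol holds four in five; for a step whose class is not counted, that gives: electronic reaction energy less 3.8 kcal/mol, margin 1.4 kcal/mol. Among 172 counted steps of this class the median correction is -2.6 kcal/mol; -3.2 kcal/mol to -2.3 kcal/mol holds four in five; this step lies under that range. With the class known, take 2.6 kcal/mol off a further step's electronic reaction energy to get the one with zero-point energy, with a margin of 0.6 kcal/mol, as far as that range reaches from the median; both margins are on the correction between the two kinds of energy, neither on the level's own error. Worked on this step, the rule by the count of molecules gives -13.5 kcal/mol; computed: -13.2 kcal/mol; 0.3 kcal/mol apart, inside the count's margin of 1.4 kcal/mol. By the class's median, -9.7 kcal/mol less 2.6 kcal/mol, the estimate for this step is -12.3 kcal/mol: a gap of 0.9 kcal/mol to the computed -13.2 kcal/mol, outside the class's margin of 0.6 kcal/mol; on this step the rule by the count of molecules is the closer of the two.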